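`C/[CH:1]=[C:4](\N)[NH:5][NH2:2]`

Student: How high is the barrier for moving H2 from N2 to C1 in this molecule, and what does the transition state look like?

Let us begin with what a forecaster could see before any number was at hand, and what not. It saw the reactant `C/C=C(\N)NN`, the product `[H]/N=[NH+]\[C-](N)CC`, and the list of bonds that change. It saw no energy, no length and no bond order. In the labelled form the step is `C/[CH:1]=[C:4](\N)[NH:5][NH2:2]>>[H]/[N:2]=[NH+:5]\[C-:4](N)[CH2:1]C`. H2 starts on the terminal nitrogen N2 of the hydrazine chain. N2 is joined to N5, N5 to C4, and C4 to the alkene carbon C1, which also bears a methyl group. In this step N2-H2 breaks and C1-H2 forms. As drawn, the product carries a negative formal charge on C4 and a positive one on N5. The reacting atoms C1, C4, N5, N2 and H2 form a ring of five atoms at the transition state.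

From this the forecaster reasoned toward a barrier. It reasoned that a ring of this size would force a bent path on the hydrogen, and that this should make the transfer costly. The forecaster argued that the product, with its separated charges, should lie above the neutral reactant in energy. It thought that the amino group on C4 would do little to help the carbanion. The forecaster concluded that the bent geometry, the lost conjugation and the charge separation should each add to the barrier. On the look of the saddle point, the forecaster inferred that an energetically costly shift should have a late transition state. It pictured H2 as already bound mainly to C1, and it expected N2-H2 to be the more stretched of the two bonds.

Now to the calculation, starting with geometry. The N-H bond that has to open begins with N2-H2 measuring 1.03 Å at the reactant end of the path. At the saddle point the optimised structure has N2-H2 measuring 1.48 Å at the transition state. On this distance, the forecast of 1.38 Å for N2-H2 is 0.10 Å shorter than the calculated value and counts as a hit. The other contact of the hydrogen is to carbon, and here the structure shows C1-H2 measuring 1.35 Å. The forecast of 1.32 Å for C1-H2 is 0.03 Å shorter than the calculated value and counts as a hit. Once the shift is complete, the path ends with C1-H2 measuring 1.11 Å at the product end of the path. The saddle point has a single imaginary frequency of 1388i cm-1, and the motion is that of the hydrogen between its two partners: N2-H2 makes up 57% of the stretching of the two forming and breaking bonds in the imaginary mode, while C1-H2 makes up 43% of the stretching of the two forming and breaking bonds in the imaginary mode.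

How far have the bonds come at that point? A word on the measures: the bond orders are of Wiberg's kind, in the IAO basis and the charges are IAO charges, at B3LYP-D3(BJ)/def2-SVP. The hydrogen is bound to both ends, with a C1-H2 bond order of 0.54 at the transition state and an N2-H2 bond order of 0.38. Expressed as progress, C1-H2 has made 57% of its change in bond order, and N2-H2 has made 59% of its change in bond order. For the pair, on average the two forming and breaking bonds stand at 58% of their change in bond order. As for the position of the saddle point on the path, the blind forecast that the transition state would be late does not hold: the transition state is central. The course of the path is simple: along the path N2-H2 and C1-H2 change together, and along the path the bonds change in one stage.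

That leaves your question on the height. A convention comes with it: unless something else is named, an energy here is an electronic energy at ωB97M-V/def2-TZVP on geometries from B3LYP-D3(BJ)/def2-SVP in the gas phase, and a barrier is counted from the minimum at the reactant end of the path. From end to end the step has an 18.0 kcal/mol reaction energy in electronic energy between the minima at the two ends of the path at ωB97M-V/def2-TZVP//B3LYP-D3(BJ)/def2-SVP in the gas phase. The climb to the saddle point is a barrier in electronic energy above the minimum at the reactant end of the path at ωB97M-V/def2-TZVP//B3LYP-D3(BJ)/def2-SVP in the gas phase that comes to 39.1 kcal/mol. Set against this value, the blind forecast of 42.0 kcal/mol for the barrier in electronic energy above the minimum at the reactant end of the path at ωB97M-V/def2-TZVP//B3LYP-D3(BJ)/def2-SVP in the gas phase lies 2.9 kcal/mol over the calculated value.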